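I begin at the reactant end, with two separate molecules and every bond as drawn. The step is `N#CC[C:1](CC#N)=[S+:2][O-:3].c1coc(C[C:7]#[CH:5])n1>>N#CC[C:1]1(CC#N)[S:2][O:3][CH:5]=[C:7]1Cc1ncco1`. As drawn, from left to right, this step is a 1,3-dipolar cycloaddition of a sulfine (a thiocarbonyl oxide) to an alkyne.

I read the left molecule. C1 carries two identical arms, each a methylene group ending in a cyano group. C1 is double-bonded to S2. S2 bears the formal positive charge and is singly bonded to O3. O3 bears the formal negative charge. So C1 and O3 are the two ends of a chain of three atoms, with S2 in the middle.

Now the right molecule. C5 is the terminal alkyne carbon and carries a hydrogen. C7 is the inner alkyne carbon. C7-C5 is drawn as a triple bond. C7 carries a methylene group, and that methylene links to a five-membered ring holding one oxygen and one nitrogen. That ring is drawn the same on both sides, so I leave it alone.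

Now the far side of the arrow. C1 is joined to C7 and O3 is joined to C5, so two bonds form. The new ring runs through C1, S2, O3, C5 and C7, and it has five atoms. C1-S2 drops to a single bond. C7-C5 is drawn double in that ring. C1 keeps both of its arms.

That settles the drawing. I fix my terms now. The level is B3LYP-D3(BJ)/def2-SVP in the gas phase and the energies are given in electronic energy, unless something else is named; a barrier is counted from the complex of the two partners. The charges are IAO charges and the bond orders are of Wiberg's kind, in the IAO basis.

I watch C1-C7 and O3-C5. At 3% of the stretch of the path in which the bonds change the electronic energy at B3LYP-D3(BJ)/def2-SVP in the gas phase is 13.4 kcal/mol above the complex of the two partners, with C1-C7 at 2.70 Å (bond order 0.06), O3-C5 at 2.45 Å (0.07).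

Where does the transition state lie? The transition state lies at 37% of the stretch of the path in which the bonds change.

How high does it stand? The calculation gives a 23.0 kcal/mol barrier in electronic energy above the complex of the two partners at B3LYP-D3(BJ)/def2-SVP in the gas phase. Beside it stands a 30.7 kcal/mol barrier in electronic energy above the complex of the two partners at ωB97M-V/def2-TZVP//B3LYP-D3(BJ)/def2-SVP in the gas phase.

How far have the bond changes come there? Judged by how far the bond changes have come, the transition state is early. The path runs in one stage.

I turn back to C1-C7 and O3-C5. At 48% of the stretch of the path in which the bonds change the electronic energy at B3LYP-D3(BJ)/def2-SVP in the gas phase is 20.5 kcal/mol above the complex of the two partners, with C1-C7 at 2.16 Å (bond order 0.49), O3-C5 at 1.99 Å (0.49).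

The point at 48% of that stretch is not the path's end: its energy stands 73.6 kcal/mol above the minimum at the product end of the path. The step carries a reaction energy of -53.1 kcal/mol in electronic energy between the minima at the two ends of the path at B3LYP-D3(BJ)/def2-SVP in the gas phase. A basis as small as def2-SVP describes oxidised sulfur poorly. This step's reaction energy is better taken from ωB97M-V/def2-TZVP, which on the same geometries gives -45.5 kcal/mol.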